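Let us start with what the drawing gives us. The reactant is `CC(=O)OCCC#N`, written with labels as `C[C:7](=[O:5])[O:8][CH2:1][CH2:3]C#N`. An acetate group is joined through O8 to the methylene carbon C1. Next to C1 stands C3, which bears the cyano group and the hydrogen H3. The carbonyl oxygen O5 sits on C7, the same carbon that holds O8. The products are `CC(=O)O` and `C=CC#N`.

Now we go through the bonds. H3-O5 forms. H3-C3 breaks. C1-O8 breaks. C3-C1 rises to a double bond. O8-C7 rises to a double bond, and C7-O5 drops to a single bond. If we count round, H3, C3, C1, O8, C7 and O5 make a ring of six atoms at the transition state.

What would one expect from the structures alone? The forecaster reasoned that an elimination through such a ring would have no intermediate, so that the path should run in one stage. The forecaster argued that the cyano group on C3 should stabilise negative charge there, so that the transfer of the hydrogen should run ahead of the carbon-oxygen cleavage. It expected H3-C3 to change before C1-O8. The forecaster judged that the hydrogen would be partly moved and the heavy-atom bond intermediate at the top, so that the transition state should be central. For the height, the forecaster thought that the cyano group should ease the removal of the hydrogen, and that the barrier should lie somewhat below that of simple acetates.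

Before we walk along the path, two conventions. On the energies: barriers are counted from the minimum at the reactant end of the path; unless something else is named they are given in electronic energy, in the gas phase, at B3LYP-D3(BJ)/def2-SVP. On the bonds: by bond order is meant the Wiberg bond order in the IAO basis, by charge the IAO charge.

We begin on the reactant side of the top and look at the hydrogen between C3 and O5, and at the link from C1 to O8. There, 24% into the stretch of the path in which the bonds change, the electronic energy at B3LYP-D3(BJ)/def2-SVP in the gas phase stands at 29.3 kcal/mol above the minimum at the reactant end of the path; H3-O5 is 1.52 Å long (bond order 0.15), H3-C3 is 1.13 Å long (0.72), C1-O8 is 1.68 Å long (0.79).

Where is the top of the path? The calculation places it as follows: the transition state comes at 39% of the stretch of the path in which the bonds change. The climb to it comes out as a 42.2 kcal/mol barrier in electronic energy above the minimum at the reactant end of the path at B3LYP-D3(BJ)/def2-SVP in the gas phase. With the second functional on the same geometry the calculation gives a 47.3 kcal/mol barrier in electronic energy above the minimum at the reactant end of the path at M06-2X/def2-TZVP//B3LYP-D3(BJ)/def2-SVP in the gas phase. As for the height, the blind forecast of 43.0 kcal/mol for the barrier in electronic energy above the minimum at the reactant end of the path at B3LYP-D3(BJ)/def2-SVP in the gas phase came out 0.8 kcal/mol too high, which counts as a hit.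

How do the three bonds stand at that top? The calculation says that at the transition state, H3-C3 and H3-O5 are about equally far along, and that at the transition state, C1-O8 is less advanced than H3-C3. On the position of the top, the blind forecast that the transition state would be central holds: judged by how far the bond changes have come, the transition state is central.

Next we cross to the product side and ask the same of the same three bonds: where is H3 now, and what is there between C1 and O8? In the calculation, 76% into the stretch of the path in which the bonds change, the electronic energy at B3LYP-D3(BJ)/def2-SVP in the gas phase stands at 28.2 kcal/mol above the minimum at the reactant end of the path; H3-O5 is 0.98 Å long (bond order 0.77), H3-C3 is 1.88 Å long (0.06), C1-O8 is 2.12 Å long (0.14).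

Does anything interrupt the way from one end to the other? On the shape of the path, the blind forecast that the path would run in one stage holds: the path has a single stage.

That leaves the sequence of the bond changes along the path. For the two bonds to hydrogen, H3-C3 is half changed at 34% of the stretch of the path in which the bonds change, and H3-O5 is half changed at 36% of that stretch. For the link to the acetate oxygen, C1-O8 is half changed at 42% of that stretch. On the sequence, the blind forecast that H3-C3 would change before C1-O8 along the path has the numbers leaning in its favour: they put H3-C3 ahead, though not by enough on every measure for a firm call.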